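A phenyl ring sits on one end of the reacting chain, and a five-membered cyclic acetal sits on the carbon next to the other end, as drawn: `c1ccc([C:4]#[N+:9][N-:6][C:2](C2OCCO2)=[CH2:7])cc1>>c1ccc([C:4]2=[N:9][N:6]=[C:2](C3OCCO3)[CH2:7]2)cc1`. As drawn, from left to right, this step is a 1,5-electrocyclisation of an N-vinyl nitrile imine. In the reactant, C4 carries the phenyl ring and is joined by a triple bond to N9, which bears a formal positive charge. N9 is bonded to N6, which bears a formal negative charge, and N6 is bonded to C2. C2 carries the acetal carbon, a ring member that holds one hydrogen and two oxygen atoms, and C2 is joined by a double bond to C7, a terminal methylene carbon with two hydrogens. Neither nitrogen bears a hydrogen or a substituent. The five atoms C4, N9, N6, C2 and C7 form an open chain, and its two ends, C4 and C7, are the atoms that must join. C4-C7 is the one new bond, and no bond breaks. In the same step, C4-N9 drops to a double bond, N6-C2 rises to a double bond, and C2-C7 drops to a single bond. The nitrogen-nitrogen bond is drawn single on both sides. The product is a neutral five-membered ring of three carbons and two adjacent nitrogens, and the formal charges are gone. C4 now bears the phenyl ring, N9 and C7; C2 bears the acetal carbon, N6 and C7; and C7 is a ring methylene between them. B3LYP-D3(BJ)/def2-SVP, gas phase, for energies, geometries and harmonic frequencies alike; in this class one molecule passes through the saddle point, and both barriers count from the reactant at its lowest located minimum. Added here is the change in zero-point energy, the energy that a molecule's vibrations keep even at absolute zero. 18.5 kcal/mol in electronic energy, 17.8 kcal/mol with zero-point energy: a correction of -0.7 kcal/mol. 99 reactions of the class are counted: their median correction is -0.7 kcal/mol, and four of five run from -0.8 kcal/mol to -0.5 kcal/mol. Among these reactions a correction of -0.7 kcal/mol brought the electronic barrier to the one with zero-point energy, within a margin of 0.2 kcal/mol, in at least four cases in five. Here: 17.8 kcal/mol with the median correction, 17.8 kcal/mol by the calculation: 0.0 kcal/mol apart, inside the margin.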